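Begin at the reactant end of the path, before any bond has started to change, and there are two separate molecules with nothing joining them. The reaction as drawn is `[CH:4]#[N+:9][S-:2].COC(=O)[C:1]#[C:6]c1ccccc1>>COC(=O)[c:1]1[cH:4][n:9][s:2][c:6]1-c1ccccc1`.

As drawn, from left to right, this step is a 1,3-dipolar cycloaddition of a nitrile sulfide to an alkyne.

Take the nitrile sulfide on its own, `[CH:4]#[N+:9][S-:2]`. It is a chain of three atoms, C4, N9 and S2. C4 carries one hydrogen and no other group. A triple bond ties C4 to N9, and as drawn N9 carries a formal plus charge and S2 a formal minus charge. S2 stands at the end of the chain and bears nothing further.

The alkyne is `COC(=O)[C:1]#[C:6]c1ccccc1`. A triple bond joins C1 and C6, and neither of these two carbons carries a hydrogen. C1 bears the ester group, attached through its carbonyl carbon, with a methyl group on the ester oxygen. C6 bears the phenyl ring directly. The two ends of the alkyne are therefore different, one with the ester group and the other with the phenyl ring.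

Now look at the product, `COC(=O)[c:1]1[cH:4][n:9][s:2][c:6]1-c1ccccc1`. Its ring has five atoms: three carbons, one nitrogen and one sulfur. Walking round it, the order is C1, C4, N9, S2, C6 and back to C1.

Comparing the two sides, two bonds form. C4-C1 is a new bond, and it joins the hydrogen-bearing end of the nitrile sulfide to the alkyne carbon with the ester group. S2-C6 is a new bond, and it joins the sulfur end to the alkyne carbon with the phenyl ring. In the product, the ester group sits on the ring carbon next to the one with the hydrogen, and the phenyl ring sits on the ring carbon attached to sulfur.

No bond breaks as drawn. C4-N9 and C1-C6 are triple bonds in the reactants and ring bonds in the product, and their atoms stay joined. S2 stays on N9, the hydrogen stays on C4, and neither the ester group nor the phenyl ring moves from its carbon.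

Energies are electronic, at B3LYP-D3(BJ)/def2-SVP in the gas phase, counted from the complex of the two partners; how far a bond has come means the share made of its change in Wiberg bond order between the path's two ends. The barrier comes to 14.6 kcal/mol, the reaction energy to -75.7 kcal/mol. The saddle point in numbers: C4-C1 2.31 Å (bond order 0.21) and S2-C6 2.95 Å (bond order 0.17). The 205 steps of its class, computed alike, have a median of 18% for how far the two forming bonds have come at the saddle point, and eight of ten lie between 16% and 20%; here it is 15% on the mean: this step lies at the lower edge of that span, within a point of its end. Of these steps the half with a reaction energy of -75.4 kcal/mol or under has its saddle points at a median of 17%, the other half at 19%: in this class the bonds have come less far at the saddle points of the more downhill steps; this step is of the more downhill half. Three classes computed alike, in the order of their median reaction energies, each with that median and with the median of how far the bonds have come at its saddle points: this step's class, 205 steps: -75.4 kcal/mol, 18%; a [3,3]-sigmatropic rearrangement of an allylic cyanate or thiocyanate to an isocyanate or isothiocyanate, 162 steps: -29.8 kcal/mol, 38%; a four-electron ring opening of a 1-azetine, 284 steps: -6.2 kcal/mol, 46%. Within 2 points of the median of this step's class: there lie eight of ten or more of its steps, and so much a next step of the class has to allow for; less far the more downhill that next step is. This step's reaction energy is better taken from ωB97M-V/def2-TZVP, which on the same geometries gives -84.1 kcal/mol. At ωB97M-V/def2-TZVP the median reaction energy for this step's class would be about -83 kcal/mol in place of -75.4 kcal/mol.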